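In `c1cncc([C:3](=[O:7])[CH2:9][SiH3:4])c1>>c1cncc([C:3]([O:7][SiH3:4])=[CH2:9])c1`, Si4-O7 has to form and Si4-C9 has to break. The silicon atom starts on the methylene carbon C9 and ends on the oxygen O7. As drawn, C3-O7 drops to a single bond and C9-C3 rises to a double bond. A ring of six atoms, one of them nitrogen, stands on C3 on both sides.

The step drawn here, read from left to right, is a 1,3-shift of a silyl group from carbon to oxygen.

Where do the structures of this path come from? The saddle point and the minima on both sides were optimised at B3LYP-D3(BJ)/def2-SVP, in the gas phase. Each other level here is a single point on those same structures. That leaves two open questions: how does each level shift the barrier, and what barrier does each one give?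

The shifts settle the first question. Unless the sentence names something else, read every energy as electronic energy at B3LYP-D3(BJ)/def2-SVP in the gas phase and every barrier as measured from the reactant at its lowest located minimum.

Start with one single point. With B3LYP-D3(BJ)/def2-SVP as the reference, B3LYP/6-31G(d)//B3LYP-D3(BJ)/def2-SVP gives a barrier, counted from the reactant at its lowest located minimum, that is 1.7 kcal/mol lower, in electronic energy in the gas phase. Next in line, with B3LYP-D3(BJ)/def2-SVP as the reference, PBE0-D3(BJ)/def2-SVP//B3LYP-D3(BJ)/def2-SVP gives a barrier, counted from the reactant at its lowest located minimum, that is 1.3 kcal/mol lower, in electronic energy in the gas phase.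

Two single points share one functional and differ in basis set. For the first of the pair, with B3LYP-D3(BJ)/def2-SVP as the reference, M06-2X/6-31G(d)//B3LYP-D3(BJ)/def2-SVP gives a barrier, counted from the reactant at its lowest located minimum, that is 1.3 kcal/mol lower, in electronic energy in the gas phase. For the second, with B3LYP-D3(BJ)/def2-SVP as the reference, M06-2X/6-311+G(d,p)//B3LYP-D3(BJ)/def2-SVP moves the barrier, counted from the reactant at its lowest located minimum, by no more than 0.6 kcal/mol, in electronic energy in the gas phase: the two values count as about the same. One single point remains, and for it, with B3LYP-D3(BJ)/def2-SVP as the reference, ωB97M-V/def2-TZVP//B3LYP-D3(BJ)/def2-SVP gives a barrier, counted from the reactant at its lowest located minimum, that is 3.7 kcal/mol lower, in electronic energy in the gas phase.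

What, then, is the height of the saddle point at each level? The calculation puts the reference at a 30.8 kcal/mol barrier at B3LYP-D3(BJ)/def2-SVP in the gas phase, in electronic energy, above the reactant at its lowest located minimum. The single points, taken in the same order, open with a 29.1 kcal/mol barrier at B3LYP/6-31G(d)//B3LYP-D3(BJ)/def2-SVP in the gas phase, in electronic energy, above the reactant at its lowest located minimum. Next comes a 29.5 kcal/mol barrier at PBE0-D3(BJ)/def2-SVP//B3LYP-D3(BJ)/def2-SVP in the gas phase, in electronic energy, above the reactant at its lowest located minimum. The pair that shares a functional starts with a 29.5 kcal/mol barrier at M06-2X/6-31G(d)//B3LYP-D3(BJ)/def2-SVP in the gas phase, in electronic energy, above the reactant at its lowest located minimum. Its second member has a 31.4 kcal/mol barrier at M06-2X/6-311+G(d,p)//B3LYP-D3(BJ)/def2-SVP in the gas phase, in electronic energy, above the reactant at its lowest located minimum. The remaining single point yields a 27.1 kcal/mol barrier at ωB97M-V/def2-TZVP//B3LYP-D3(BJ)/def2-SVP in the gas phase, in electronic energy, above the reactant at its lowest located minimum.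

One question is left: how do the two ends of the step stand to each other, with silicon on C9 at one end and on O7 at the other? For the reference, the computed value is a reaction energy of -4.8 kcal/mol at B3LYP-D3(BJ)/def2-SVP in the gas phase, in electronic energy, between the reactant and the product, each at its lowest located minimum. The same order of single points opens with a reaction energy of -4.0 kcal/mol at B3LYP/6-31G(d)//B3LYP-D3(BJ)/def2-SVP in the gas phase, in electronic energy, between the reactant and the product, each at its lowest located minimum. Then comes a reaction energy of -2.5 kcal/mol at PBE0-D3(BJ)/def2-SVP//B3LYP-D3(BJ)/def2-SVP in the gas phase, in electronic energy, between the reactant and the product, each at its lowest located minimum. The pair that shares a functional starts with a reaction energy of -5.7 kcal/mol at M06-2X/6-31G(d)//B3LYP-D3(BJ)/def2-SVP in the gas phase, in electronic energy, between the reactant and the product, each at its lowest located minimum. Its second member has a reaction energy of -5.9 kcal/mol at M06-2X/6-311+G(d,p)//B3LYP-D3(BJ)/def2-SVP in the gas phase, in electronic energy, between the reactant and the product, each at its lowest located minimum. The remaining single point yields a reaction energy of -6.7 kcal/mol at ωB97M-V/def2-TZVP//B3LYP-D3(BJ)/def2-SVP in the gas phase, in electronic energy, between the reactant and the product, each at its lowest located minimum.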